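You are looking at a ketone carbonyl and a monoester of carbonic acid on either side of one methylene group: `C[C:7](=O)[CH2:2]O[C:1](=O)[OH:3]>>O=[C:1]1O[CH2:2]1.C[C:7](=O)[OH:3]`. The steps of one class all share one pattern of changing bonds between the same elements; in this step a carbon-carbon bond forms, a carbon-oxygen bond forms, a carbon-carbon bond breaks and a carbon-oxygen bond breaks; the members are steps that start from one molecule, taken from two public data sets and computed anew. In the steps of one class the same bonds change and the same ones share an atom; the members have at most 10 non-hydrogen atoms.

What sits on each reacting atom in the reactant? C7 is the ketone carbon: it bears a methyl group and a doubly bonded oxygen, and its remaining bond goes to C2. C2 is the methylene carbon, with two hydrogens, joined to C7 on one side and to the ester oxygen on the other. That oxygen leads on to C1, the carbonate carbon, which carries a doubly bonded oxygen and the hydroxyl oxygen O3. O3 bears the one acidic hydrogen of the molecule.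

Which bonds change? C2-C7 breaks and C1-O3 breaks; C2-C1 forms and C7-O3 forms. And at the saddle point? There C1, C2, C7 and O3 form a ring of four atoms.

What is new in the products? The new C2-C1 bond closes a three-membered ring of C1, C2 and the ester oxygen, a lactone with its carbonyl at C1. C7 now bears O3 with its hydrogen in place of C2, and you have acetic acid.

The two barriers are taken from the minimum at the reactant end of the path; one level serves throughout, B3LYP-D3(BJ)/def2-SVP, for geometries and harmonic frequencies too; free energies are for an ideal gas at 1 atm, 298.15 K; in this class one molecule passes through the saddle point. Three terms lead from the electronic barrier to the free energy of activation: zero-point energy, thermal enthalpy, and minus the temperature times the entropy, each as a change. A correction of -1.5 kcal/mol leads from this step's barrier of 95.9 kcal/mol in electronic energy to 94.4 kcal/mol in free energy. In the 92 steps counted for this class the median correction is -4.9 kcal/mol, four in five from -6.5 kcal/mol to -2.4 kcal/mol; this step's correction lies over that range. For a further step of the class: its electronic barrier less 4.9 kcal/mol, margin 2.5 kcal/mol: enough in at least four of five counted steps. What the median correction gives here, 91.0 kcal/mol, misses the computed 94.4 kcal/mol by 3.4 kcal/mol: outside the margin.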